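The question: for `Fc1ccccc1[C@@H:1]1[CH:7]=[CH:6][CH2:8]1>>Fc1ccccc1/[CH:1]=[CH:7]\[CH:6]=[CH2:8]`, which bonds change, what sits at the reacting atoms, and what does the barrier of the step come to? C1-C8 has to break, C1-C7 rises to a double bond, C6-C8 rises to a double bond, and C7-C6 drops to a single bond. One bond is lost outright, none is made between atoms that were unconnected, and every hydrogen stays on its carbon. The step drawn here, read from left to right, is an electrocyclic ring opening of a cyclobutene. The reactant, `Fc1ccccc1[C@@H:1]1[CH:7]=[CH:6][CH2:8]1`, is a neutral molecule whose four-membered ring holds C1, C7, C6 and C8. C7 and C6 are the two alkene carbons of that ring, and each bears one hydrogen. C8 is the methylene carbon of the ring, with two hydrogens and no other substituent. C1 is the saturated ring carbon that carries the substituent: it bears one hydrogen and a benzene ring with a fluorine ortho to the point of attachment. C1 is a stereocentre as drawn. None of the atoms of the benzene ring carries a label, and none of its bonds is among those that change. The product, `[CH2:8]=[CH:6]/[CH:7]=[CH:1]\c1ccccc1F`, is an open chain of four carbons, a conjugated diene whose double bonds are C1-C7 and C6-C8, with C7-C6 as the single bond between them. C8 is now a methylene end, and C1 bears the fluorophenyl group and one hydrogen, with that group and C6 drawn cis across C1-C7. On geometries from B3LYP-D3(BJ)/def2-SVP throughout: electronic energies in the gas phase, with barriers from the reactant at its lowest located minimum. At B3LYP/def2-SVP this step's barrier is 36.4 kcal/mol, at B3LYP-D3(BJ)/def2-SVP 35.4 kcal/mol: a move by -1.0 kcal/mol. Its class, 208 steps computed alike, has a median of -0.7 kcal/mol for that change, with eight of ten from -1.0 kcal/mol to +0.1 kcal/mol: this step lies at the lower edge of that span. In eight of ten or more of these steps the class's median, added to the barrier at B3LYP/def2-SVP, gave the barrier at B3LYP-D3(BJ)/def2-SVP to within 0.8 kcal/mol: on a next step of the class computed alike allow for that much. For this step too the sum came within the allowance: 35.7 kcal/mol, 0.3 kcal/mol from its barrier at B3LYP-D3(BJ)/def2-SVP.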